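`C[C:8](=[N:7]/N)/[C:5](C)=[CH:4]/O`

The bonds at stake are C4-N7, C5-C4, C8-C5 and C8-N7, in the reaction `C[C:8](=[N:7]/N)/[C:5](C)=[CH:4]/O>>C[C:8]1=[C:5](C)[C@@H:4](O)[N:7]1N`. What is called its class here: steps of two public data sets, computed anew, whose bonds form, break and change in order between the same elements and in the same pattern as this one's.

Reactant and product are isomers, one molecule on each side of the arrow. The reactant `C[C:8](=[N:7]/N)/[C:5](C)=[CH:4]/O` is an open chain in which a hydrazone and an enol are joined by the single bond C8-C5. The four reacting atoms run along that chain in the sequence N7, C8, C5, C4, with double bonds at C8-N7 and C5-C4 on either side of C8-C5. N7 is the imine nitrogen; it carries an amino group and has no bond to C4 in the reactant. C8 carries a methyl group, and so does C5. C4, the carbon end of the chain, carries one hydrogen and a hydroxyl group. Each of these groups stays on its atom through the step.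

One bond forms: C4-N7 joins the two ends of the chain. None breaks. C5-C4 drops to a single bond, C8-N7 drops to a single bond, and C8-C5 rises to a double bond. No hydrogen moves from one atom to another. At the saddle point the reacting atoms form a ring of four atoms.

The product `C[C:5]1=[C:8](C)[N:7](N)[C@@H:4]1O` holds a new four-membered ring of N7, C8, C5 and C4. In it N7 bears the amino group as a ring nitrogen, and C4 is a new stereocentre bearing hydrogen and the hydroxyl group, while C8 and C5 keep their methyl groups at the ring double bond.

Gas phase, electronic energies, barriers from the minimum at the reactant end of the path; the geometries come from B3LYP-D3(BJ)/def2-SVP. +0.1 kcal/mol: by so much this step's barrier moves from B3LYP/def2-SVP, 53.4 kcal/mol, to B3LYP-D3(BJ)/def2-SVP, 53.5 kcal/mol. Its class, 261 steps computed alike, has a median of -0.1 kcal/mol for that change, with eight of ten from -0.7 kcal/mol to +0.4 kcal/mol: this step lies inside that span. A small median move, -0.1 kcal/mol: what counts on a next step of this class computed alike is the allowance, 0.6 kcal/mol around the barrier at B3LYP/def2-SVP with the median added: it held in eight of ten or more of these steps. This step's own sum, 53.3 kcal/mol, misses its barrier at B3LYP-D3(BJ)/def2-SVP by 0.2 kcal/mol: within the allowance; with nothing added the two barriers lie 0.1 kcal/mol apart; this step is itself among the 261 steps counted.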